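`O=[N+]([O-])[C:7]1=[CH:10]CCC1.C1CC1[C:5](=[O:3])[O:2][OH:9]`

Start with what the drawing shows. One partner is a five-membered ring with a double bond and a nitro group. The nitro group sits on C7, and the neighbouring alkene carbon C10 carries one hydrogen. The other partner is a peracid with a cyclopropyl group on its carbonyl carbon C5. That carbon also holds the carbonyl oxygen O3 and the peroxy oxygen O2, and O2 is joined to the outer oxygen O9, which carries H9. The step as drawn is `O=[N+]([O-])[C:7]1=[CH:10]CCC1.C1CC1[C:5](=[O:3])[O:2][OH:9]>>O=[N+]([O-])[C@@:7]12CCC[C@@H:10]1[O:9]2.C1CC1[C:5]([OH:3])=[O:2]`.

The step drawn here, read from left to right, is an epoxidation of an alkene by a peracid (the Prilezhaev reaction).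

Reading the two sides against each other, C7-O9, C10-O9 and H9-O3 form, while O9-O2 and O9-H9 break. C7-C10 drops to a single bond, O2-C5 rises to a double bond and C5-O3 drops to a single bond.

Before any calculation, a chemist wants to know how hard this climb looks from the structures. The forecaster reasoned that the nitro group on C7 would drain electron density from the double bond. It reasoned that O9 would act as an electrophile. The forecaster concluded that a poorer alkene should face a higher barrier than one lacking the nitro group. The forecaster argued that trading a carbon-carbon pi bond and a weak oxygen-oxygen bond for two carbon-oxygen single bonds and the acid group should be strongly exothermic. It judged that the epoxide ring and the nitro group on its quaternary carbon would give a part of that back.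

Now for the energies: unless something else is named, an energy here is an electronic energy at ωB97M-V/def2-TZVP on geometries from B3LYP-D3(BJ)/def2-SVP in the gas phase and a barrier is counted from the separated molecules. For this saddle point the calculation gives a barrier that comes to 26.5 kcal/mol in electronic energy above the separated molecules at ωB97M-V/def2-TZVP//B3LYP-D3(BJ)/def2-SVP in the gas phase. On the height of this climb, the blind forecast of 25.0 kcal/mol for the barrier in electronic energy above the separated molecules at ωB97M-V/def2-TZVP//B3LYP-D3(BJ)/def2-SVP in the gas phase proved 1.5 kcal/mol too low, which counts as a hit.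

With the structures held fixed and only the level swapped, the barrier in electronic energy above the separated molecules in the gas phase, always with the saddle point and the minima on both sides as optimised at B3LYP-D3(BJ)/def2-SVP, comes to 13.6 kcal/mol at B3LYP-D3(BJ)/def2-SVP, 18.1 kcal/mol at B3LYP/6-31G(d), 12.8 kcal/mol at B3LYP-D3(BJ)/6-31G(d), 27.9 kcal/mol at M06-2X/6-31G(d) and 26.5 kcal/mol at ωB97M-V/def2-TZVP. Each of these can be set against the level that produced the geometries. In electronic energy in the gas phase, the change from B3LYP-D3(BJ)/def2-SVP to B3LYP/6-31G(d)//B3LYP-D3(BJ)/def2-SVP raises the barrier, counted from the separated molecules, by 4.5 kcal/mol. Next, in electronic energy in the gas phase, the change from B3LYP-D3(BJ)/def2-SVP to B3LYP-D3(BJ)/6-31G(d)//B3LYP-D3(BJ)/def2-SVP moves the barrier, counted from the separated molecules, by 0.8 kcal/mol: the two values count as about the same. Finally, in electronic energy in the gas phase, the change from B3LYP-D3(BJ)/def2-SVP to M06-2X/6-31G(d)//B3LYP-D3(BJ)/def2-SVP raises the barrier, counted from the separated molecules, by 14.3 kcal/mol.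

What remains is where the step leads. The path ends with a reaction energy that comes to -52.6 kcal/mol in electronic energy between the minima at the two ends of the path at ωB97M-V/def2-TZVP//B3LYP-D3(BJ)/def2-SVP in the gas phase. Beside it stands a reaction energy that comes to -49.7 kcal/mol in electronic energy between the minima at the two ends of the path at B3LYP-D3(BJ)/def2-SVP in the gas phase. The calculation also yields a reaction energy that comes to -51.8 kcal/mol in electronic energy between the separate, relaxed molecules of the two sides at ωB97M-V/def2-TZVP//B3LYP-D3(BJ)/def2-SVP in the gas phase. The blind forecast of -52.0 kcal/mol for the reaction energy in electronic energy between the separate, relaxed molecules of the two sides at ωB97M-V/def2-TZVP//B3LYP-D3(BJ)/def2-SVP in the gas phase proved 0.2 kcal/mol too low, which counts as a hit.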